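`C=[CH:7]C.C[N:5](N)[C:2]#N`

You need four bonds, two to make and two to break, among the named atoms C2, C7, N5 and H7: read them off the reaction as drawn, `C=[CH:7]C.C[N:5](N)[C:2]#N>>C[NH:5]N.C=[C:7](C)[C:2]#N`. In this step a carbon-carbon bond forms, a hydrogen-nitrogen bond forms, a carbon-hydrogen bond breaks and a carbon-nitrogen bond breaks; the steps of its class, steps that start from two molecules, taken from a public data set and computed anew, all share this pattern of bonds between the same elements. The class takes in which changing bonds share an atom and leaves out all else in a structure; in size the members go up to 10 non-hydrogen atoms.

What are the two molecules? One is propene, and C7 is its central carbon: it carries a methyl group, a double bond to the methylene end, and H7, the one hydrogen on that atom. The other is a cyanamide: N5 carries a methyl group, an amino group and the cyano group, whose carbon is C2, triple-bonded to its nitrogen. What happens at C7? C7-H7 breaks and C2-C7 forms. And at N5? N5-C2 breaks and N5-H7 forms. Where do these changes meet? At the saddle point the reacting atoms form a ring of four atoms: C7, H7, N5 and C2. What is new in the products? C7 now bears the cyano group, in methacrylonitrile, and N5 now bears the former H7, in methylhydrazine.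

The two barriers told here count from the separated molecules; in this class two molecules meet at the saddle point; all at B3LYP-D3(BJ)/def2-SVP in the gas phase, the geometries and harmonic frequencies too. No vibration is ever at rest; what all of them keep at absolute zero is the zero-point energy, and its change enters the barrier. This step's barrier: 71.0 kcal/mol in electronic energy, 68.6 kcal/mol with zero-point energy; the correction is -2.4 kcal/mol. 130 of this class's steps give a median correction of -1.6 kcal/mol; their middle four fifths span -2.6 kcal/mol to -0.4 kcal/mol; the step told here lies inside that range. To estimate a further step of this class, take 1.6 kcal/mol off its electronic barrier and expect to be within 1.2 kcal/mol, as for at least four in five counted steps. What the median correction gives here, 69.4 kcal/mol, misses the computed 68.6 kcal/mol by 0.8 kcal/mol: inside the margin.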